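`c1coc([CH2:1][OH:3])n1.C[CH:9]=[O:6]>>c1coc([CH:1]=[O:3])n1.C[CH2:9][OH:6]`

`Brc1ccc([CH2:1][OH:3])cc1.C[CH:9]=[O:6]>>Brc1ccc([CH:1]=[O:3])cc1.C[CH2:9][OH:6]`

Each of the two reactions drawn here, read from left to right, is an uncatalysed transfer of two hydrogens from an alcohol to a carbonyl group.

The oxazol-2-yl member and the 4-bromophenyl member share the same partner: acetaldehyde, whose carbonyl carbon C9 is double-bonded to O6. They also share the same working end on the alcohol: a carbon, C1, that carries the hydrogen H1 and the hydroxyl oxygen O3, with the hydrogen H3 on O3. The bond changes are identical in both. Two bonds form, H1-C9 and H3-O6, and two break, H1-C1 and O3-H3. C1-O3 rises to a double bond. C9-O6 drops to a single bond.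

The one group that differs is the ring on C1. In the oxazol-2-yl member it is a five-membered ring holding one oxygen and one nitrogen, joined to C1 through the ring carbon that lies between those two atoms. In the 4-bromophenyl member it is a benzene ring with a bromine straight across the ring from the point where C1 is attached. In each case the group is bonded directly to C1, an atom that gives up its bond to H1. Each alcohol ends as its aldehyde, with the ring on the new carbonyl carbon C1, and acetaldehyde ends as ethanol.

All barriers here are electronic energies in the gas phase; a gap is called only where it is larger than 1.0 kcal/mol; no structure is optimised anew for either level: the geometries are those of B3LYP-D3(BJ)/def2-SVP; the two barriers have the same kind of zero: the separated molecules.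

At B3LYP/def2-SVP the barrier is 26.1 kcal/mol for the oxazol-2-yl member and 22.7 kcal/mol for the 4-bromophenyl member, a gap of 3.4 kcal/mol with the 4-bromophenyl member as the lower.

At B3LYP-D3(BJ)/def2-SVP one finds a barrier of 22.4 kcal/mol for the oxazol-2-yl member and of 17.4 kcal/mol for the 4-bromophenyl member; the 4-bromophenyl member's is the lower by 5.0 kcal/mol.

Going from B3LYP/def2-SVP to B3LYP-D3(BJ)/def2-SVP, the barrier of the oxazol-2-yl member moves by -3.7 kcal/mol, that of the 4-bromophenyl member by -5.3 kcal/mol; the 4-bromophenyl member's barrier less the oxazol-2-yl member's makes a gap of -3.4 kcal/mol before the change and of -5.0 kcal/mol after, a move of 1.6 kcal/mol.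

Taking the counted pairs of the class together, 250 pairs of 226 reactions, by size, the median move is 5.2 kcal/mol for a barrier and 0.6 kcal/mol for a gap, and eight gaps of ten move by 1.2 kcal/mol or less; of the 144 pairs whose gap is called at B3LYP/def2-SVP, the order at B3LYP-D3(BJ)/def2-SVP is the same in 111, the reverse in none and too close to call in 33; this pair is one of those counted.

As for a further pair of this class, the gap at B3LYP-D3(BJ)/def2-SVP is estimated as the gap at B3LYP/def2-SVP, plus or minus 1.2 kcal/mol in eight cases of ten; the barriers themselves move at least twice as far: 5.2 kcal/mol in the median against 0.6 kcal/mol; these numbers leave aside how near either level comes to the truth.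

The gap of this pair moves by 1.6 kcal/mol, which lies beyond the 1.2 kcal/mol that covers eight cases of ten; the 4-bromophenyl member has the lower barrier at B3LYP/def2-SVP and at B3LYP-D3(BJ)/def2-SVP alike: the order holds.

How often such an estimate holds was counted on some computed cases of the class; for further cases it may hold less often.

The barriers are better taken from ωB97M-V/def2-TZVP, which on the same geometries gives 32.0 kcal/mol for the oxazol-2-yl member and 26.7 kcal/mol for the 4-bromophenyl member.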